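The bonds to look at in `c1(C=O)c(OC[CH:8]=[CH2:7])[c:3]c(O)c(C(=O)CCc2ccccc2)c1O>>c1(C(CCc2ccccc2)=O)c(O)[c:3]2[C@H:8](COc2c(C=O)c1O)[CH2:7]` are C8-C3 and C7-C8. The drawing marks C8-C3 as the one bond to form, joining the bare ring carbon C3 to the inner carbon of the allyl group, and it marks none to break. C7-C8 drops to a single bond, and C7 becomes a methylene carbon attached to the new ring. The change drawn is a closure of a five-membered ring by an aryl radical onto an allyl group.

What stands around the reacting atoms? C3 sits between a ring carbon bearing a hydroxyl group and a ring carbon bearing the ether oxygen, and that oxygen reaches C8 through one methylene group. The aldehyde group sits on the next ring carbon beyond the ether oxygen. The ketone chain with its phenyl group sits on the ring carbon between the two hydroxyl-bearing carbons. C3 and C8 carry none of these groups themselves.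

A few things are open. How close do C8 and C3 come at the saddle point? How much has the double bond changed there? How large is the barrier, and where does the step finish?

The drawn double bond shows C7-C8 measuring 1.32 Å at the reactant end. The transition state has C8-C3 measuring 2.37 Å at the transition state alongside C7-C8 at 1.34 Å in the transition structure. Those two bonds then measure C8-C3 at 1.52 Å at the end of the path and C7-C8 at 1.49 Å in the path's last minimum.

Now the energy. Here counting starts at the path's first minimum, in gas-phase free energy (298 K, 1 atm, low modes after Grimme). The origin of energies and structures is OrbMol v2 (a neural network potential). The climb comes out as a 3.5 kcal/mol barrier. On the far side of it comes a -35.0 kcal/mol reaction energy from the first minimum to the last. The barrier is that of one starting conformer. The potential mimics ωB97M-V with def2-TZVPD.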